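Let us start with the two molecules as they are drawn, and you tell me what sits where. The first is `N#CC[N:6]=[N+:3]=[N-:4]`, a chain of three nitrogen atoms, N6, N3 and N4, in which N3 carries a formal positive charge and the terminal N4 a formal negative one. What hangs on N6? A methylene group, and that methylene bears a cyano group. The second molecule is `N#C[CH:9]=[CH2:1]`. Here C9 and C1 share a double bond, C9 bears a cyano group directly, and C1 is an unsubstituted methylene end.

Now look at the product, `N#CC[N:6]1[N:3]=[N:4][CH2:1][C@H:9]1C#N`. Which atoms have become neighbours? N6 is now attached to C9, and N4 to C1. So N6-C9 forms and N4-C1 forms, and a ring closes. In the drawn product C9-C1 drops to a single bond, and N6-N3 drops to a single bond as well. The cyano group on C9 ends up next to the nitrogen that carries the cyanomethyl group, and C9 has become a stereocentre. At the saddle point the reacting atoms form a ring of five atoms: N6, N3, N4, C1 and C9.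

What remains open once you have read the drawings? How high is the barrier, and how does the number differ when the level of theory is changed? Before any energy, you need the convention: what follows is electronic energy at B3LYP-D3(BJ)/def2-SVP in the gas phase wherever nothing else is named, with each barrier counted from the separated molecules. The saddle point and the minima on both sides were optimised at this level, and every other level you will hear about is a single point on those structures.

For the geometry's own level the calculation finds a barrier in electronic energy above the separated molecules at B3LYP-D3(BJ)/def2-SVP in the gas phase that comes to 12.4 kcal/mol. The other side of the step comes out as a -25.5 kcal/mol reaction energy in electronic energy between the separate, relaxed molecules of the two sides at B3LYP-D3(BJ)/def2-SVP in the gas phase.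

Take next the level that differs from it in the basis set alone. Here you get a barrier in electronic energy above the separated molecules at B3LYP-D3(BJ)/6-31G(d)//B3LYP-D3(BJ)/def2-SVP in the gas phase that comes to 11.1 kcal/mol. As for the shift, set against B3LYP-D3(BJ)/def2-SVP, B3LYP-D3(BJ)/6-31G(d)//B3LYP-D3(BJ)/def2-SVP lowers the barrier, counted from the separated molecules, by 1.3 kcal/mol, both in electronic energy in the gas phase. The product side now stands at a -27.2 kcal/mol reaction energy in electronic energy between the separate, relaxed molecules of the two sides at B3LYP-D3(BJ)/6-31G(d)//B3LYP-D3(BJ)/def2-SVP in the gas phase.

What does the next level in the row say? It yields a barrier in electronic energy above the separated molecules at M06-2X/6-31G(d)//B3LYP-D3(BJ)/def2-SVP in the gas phase that comes to 15.3 kcal/mol. In terms of the shift, set against B3LYP-D3(BJ)/def2-SVP, M06-2X/6-31G(d)//B3LYP-D3(BJ)/def2-SVP raises the barrier, counted from the separated molecules, by 3.0 kcal/mol, both in electronic energy in the gas phase. With it goes a -32.8 kcal/mol reaction energy in electronic energy between the separate, relaxed molecules of the two sides at M06-2X/6-31G(d)//B3LYP-D3(BJ)/def2-SVP in the gas phase.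

One level is left. Its reaction energy is a -32.2 kcal/mol reaction energy in electronic energy between the separate, relaxed molecules of the two sides at ωB97X-D/def2-SVP//B3LYP-D3(BJ)/def2-SVP in the gas phase. For the height of the saddle point it gives a barrier in electronic energy above the separated molecules at ωB97X-D/def2-SVP//B3LYP-D3(BJ)/def2-SVP in the gas phase that comes to 16.3 kcal/mol. And the shift? Set against B3LYP-D3(BJ)/def2-SVP, ωB97X-D/def2-SVP//B3LYP-D3(BJ)/def2-SVP raises the barrier, counted from the separated molecules, by 4.0 kcal/mol, both in electronic energy in the gas phase.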